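Start with the groups on and next to the reacting atoms in `CC(=O)[N-:3][N+:9](C)=[CH2:4].C=CC[CH:2]=[CH2:7]>>C=CC[C@H:2]1[CH2:4][N:9](C)[N:3](C(C)=O)[CH2:7]1`. The step drawn here, read from left to right, is a 1,3-dipolar cycloaddition of an azomethine imine to an alkene.

One molecule, `[CH2:4]=[N+:9](C)[N-:3]C(C)=O`, offers three reacting atoms in a row: N3, N9 and C4. N3 carries a negative charge and an acetyl group, and the carbonyl of that group stands right next to the nitrogen. N9, in the middle, carries a positive charge and a methyl group; it is joined to N3 by a single bond and to C4 by a double bond. C4 is a methylene end with two hydrogens and nothing else on it.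

The other molecule, `C=CC[CH:2]=[CH2:7]`, is a chain of five carbons with a double bond at each end, and one of these two double bonds reacts. That bond is C2-C7. C7 is a methylene end with two hydrogens. C2 has one hydrogen and an allyl group, which holds the remaining double bond of the chain.

Two bonds form between the molecules. C4-C2 joins the methylene end C4 to the alkene carbon that carries the allyl group. N3-C7 joins the acetyl-bearing nitrogen to the methylene end of the alkene. C4-N9 drops to a single bond, and C2-C7 drops to a single bond.

The product, `C=CC[C@H:2]1[CH2:4][N:9](C)[N:3](C(C)=O)[CH2:7]1`, has a new five-membered ring made of C2, C4, N9, N3 and C7, and both formal charges are gone. In it, N3 bears the acetyl group, N9 the methyl group, and C2 the allyl group and one hydrogen, with C2 drawn as a single configuration.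

Counted from the separated molecules: electronic energies, gas phase, geometries from B3LYP-D3(BJ)/def2-SVP throughout. This step's barrier is 13.9 kcal/mol at M06-2X/def2-TZVP and 13.7 kcal/mol at ωB97M-V/def2-TZVP: it moves by -0.2 kcal/mol. Among the 97 steps of its class computed alike the median move is -0.2 kcal/mol; between -0.7 kcal/mol and +0.1 kcal/mol lie eight of ten: this step lies inside that span. Between M06-2X/def2-TZVP and ωB97M-V/def2-TZVP the class's median move is small, -0.2 kcal/mol: on a next step of this class computed alike it is the allowance that counts: 0.5 kcal/mol around the barrier at M06-2X/def2-TZVP with the median added, as in eight of ten or more of these steps. For this step too the sum came within the allowance: 13.7 kcal/mol, 0.0 kcal/mol from its barrier at ωB97M-V/def2-TZVP; with nothing added the two barriers lie 0.2 kcal/mol apart; this step is itself among the 97 steps counted.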